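On seeing `C=[C:3]1[N:6](C)[C:5](=O)[C:8](C)(C)[NH:4]1`, the forecaster thought of a five-membered ring that would come apart into two fragments. As drawn, the ring runs C3, N6, C5, C8, N4 and back to C3. C3 carries a methylene group outside the ring, N6 a methyl group, C5 the carbonyl oxygen, C8 two methyl groups and N4 one hydrogen. On the product side stand `C=[C-:3][NH+:4]=[C:8](C)C` and `C[N-:6][C:5]#[O+]`. N6-C3 breaks and C8-C5 breaks, so N6 and C5 leave in one molecule while C3, N4 and C8 remain joined in the other. The drawings also show that C8-N4 rises to a double bond and that the bond from C5 to oxygen rises to a triple bond.

The forecaster judged the reactant to be a stable molecule. It reasoned that the fragment holding N6 and C5 would be stable as well, but that the fragment with a formal negative charge on C3 and a protonated N4 would be high in energy. The barrier was therefore expected to be set by the cost of making that fragment, and it should stand only a little above that cost. The forecaster inferred that a step of this kind would have a transition state that looks like the products, with both breaking bonds stretched. The two bonds were not expected to be stretched alike. The forecaster argued that the lone pair on N4 would push toward C8, that the two methyl groups on C8 would steady the positive character developing there, and that C5 would depart readily with its fragment. The breaking of N6-C3 was thought to leave a poorly stabilised centre at C3. The forecaster reasoned further that, seen from the products, C8 and C5 would both be electrophilic carbons and so a mismatched pair. The contact N6-C3 should then stay the shorter one, and C8-C5 was expected to be the longer one.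

Bond orders (Wiberg, IAO basis) and IAO charges are ours, at B3LYP-D3(BJ)/def2-SVP on the geometries of the RGD1 data set. The saddle point and the energies are that set's own: electronic energies at B3LYP-D3/TZVP in the gas phase, each side as the set optimised it, each molecule on its own. The set assigned the saddle point to this reaction with a trained classifier, and it reports no path followed from it at a DFT level.

At the saddle point the reacting atoms form a ring of five atoms. The optimised structure has N6-C3 at 2.44 Å at the transition state. On this distance, the forecast of 2.00 Å for N6-C3 was 0.44 Å too short. The other breaking bond appears as C8-C5 at 2.29 Å. The forecast of 2.45 Å for C8-C5 was 0.16 Å too long. The guess that N6-C3 would stay the shorter contact did not hold. The bond orders describe the same picture: the bond order of C8-C5 at the transition state, 0.24, is larger than that of N6-C3, 0.15. As shares of the whole change, N6-C3 has made 86% of its change in bond order at the transition state, and C8-C5 has made 73% of its change in bond order. Two of the bonds that are kept inside the fragments appear as N6-C5 with a bond order of 1.84 and C8-N4 with a bond order of 1.24. For the pair of breaking bonds, the two breaking bonds have made 80% of their change in bond order on average. As to where the saddle point lies between the two sides, the blind forecast that the transition state would be late holds: this is a late transition state. The energies come next. The calculation finds a reaction energy that comes to 78.9 kcal/mol. For the back reaction there is a reverse barrier above the separate products that comes to 10.6 kcal/mol. In the forward direction the computed result is a barrier above the reactant that comes to 89.5 kcal/mol. Against this value, the blind forecast of 70.0 kcal/mol for the barrier was 19.5 kcal/mol too low.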